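Start with what hangs on the reacting atoms in `[CH2:8]=[O+:1][O-:9].C[C:4](C)=[CH:3]C=O>>C[C:4]1(C)[CH2:8][O:1][O:9][C@@H:3]1C=O`: C4 carries two methyl groups, C3 carries one hydrogen and a formyl group, and C8 carries two hydrogens. The step drawn here, read from left to right, is a 1,3-dipolar cycloaddition of a carbonyl oxide to an alkene. On the left stand two molecules. The carbonyl oxide `[CH2:8]=[O+:1][O-:9]` is a chain of three heavy atoms, with C8 double-bonded to O1 and O1 singly bonded to O9; O1 has a formal positive charge and O9 a formal negative one. The alkene `C[C:4](C)=[CH:3]C=O` has its double bond between C4 and C3. On the right stands one molecule, `C[C:4]1(C)[CH2:8][O:1][O:9][C@@H:3]1C=O`. Two bonds form, C8-C4 and O9-C3, and they close a five-membered ring. C8-O1 drops to a single bond, and C4-C3 drops to a single bond. Both formal charges are gone, and C3 is drawn as a stereocentre with a defined configuration. Reaction energies are differences between the separate, relaxed molecules of the two sides; both levels are run on one set of geometries, from B3LYP-D3(BJ)/def2-SVP; the comparison is of electronic energies in the gas phase. The reaction energy of this step is -59.7 kcal/mol at B3LYP-D3(BJ)/def2-SVP, -66.3 kcal/mol at ωB97M-V/def2-TZVP: the reaction energy shifts by -6.6 kcal/mol. In this class, with 241 steps counted, shifts run from -5.1 kcal/mol to -3.0 kcal/mol in eight cases of ten, with a median of -4.2 kcal/mol; this step is among those counted and lies under that span. Given a further step of the class, the class's rule gives its reaction energy at ωB97M-V/def2-TZVP as the one at B3LYP-D3(BJ)/def2-SVP less 4.2 kcal/mol; the margin is 1.2 kcal/mol, as far as that span reaches from the median; that margin is on the change of level alone. Applied to this step, the rule turns -59.7 kcal/mol into -63.9 kcal/mol (less 4.2 kcal/mol), against -66.3 kcal/mol at ωB97M-V/def2-TZVP; 2.4 kcal/mol apart, outside the margin.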